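The bonds to be made in `C[Si](C)(C)[N:2]=[N+:9]=[N-:8].CS[C:3]#[CH:6]>>CS[c:3]1[n:8][n:9][n:2]([Si](C)(C)C)[cH:6]1` are N2-C6 and N8-C3, and no link between two atoms is broken outright. The azide partner is drawn as a chain of three nitrogens: N2 carries the trimethylsilyl group, N9 carries a formal positive charge, and N8, at the free end, carries a formal negative charge. N2-N9 and N9-N8 are both drawn as double bonds. The alkyne partner has C3 and C6 joined by a triple bond; C3 carries the methylthio group through sulfur, and C6 carries one hydrogen.

Which end of the chain meets which carbon? The labels answer this: N2 is joined to C6, and the terminal N8 is joined to C3. The chain and the carbon pair are thus linked at both ends, and the product is drawn as a five-membered ring of C3, N8, N9, N2 and C6, with three nitrogens in a row. The trimethylsilyl group remains on N2, the methylthio group remains on C3, and the hydrogen remains on C6. C6 therefore stands between the two substituted ring atoms. N2-N9, N9-N8 and C6-C3 all persist as ring bonds in the product, and the formal charges of the azide are gone from the drawing. The bonds to silicon and sulfur are drawn alike on both sides of the reaction. At the saddle point the reacting atoms form a ring of five atoms. How high is the barrier on the way to that ring?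

Energies are electronic, at B3LYP-D3(BJ)/def2-SVP; the barrier is counted from the complex of the two partners; each number in a solvent rests on single points at the gas-phase geometries and is set against the gas phase; 0.5 kcal/mol or less counts as about the same. The calculation gives a barrier of 21.3 kcal/mol in the gas phase. In the conductor-like model acetonitrile raises the barrier by 0.5 kcal/mol and toluene raises it by 0.3 kcal/mol: both count as about the same as in the gas phase. In SMD acetonitrile lowers the barrier by 0.7 kcal/mol and toluene lowers it by 1.1 kcal/mol. For toluene SMD leaves the barrier 1.4 kcal/mol below the conductor-like model's, the larger of the two gaps between the models. Charges are IAO charges. The labelled atoms are, as drawn, N2, N9 and N8 of the azide and C3 and C6 of the alkyne; N2-C6 and N8-C3 form between them, while N2-N9, N9-N8 and C6-C3 change their order. At the transition state the labelled atoms bear 0.27 e less charge, signs aside, than at the reactant end of the path. Take the 7,221 steps computed alike whose labelled atoms bear over 0.10 e less charge, signs aside, at the transition state: in every 100 of them acetonitrile in the conductor-like model lowers the barrier in 31, leaves it about the same in 37 and raises it in 32; this step is among the 37 with about the same barrier; in SMD acetonitrile lowers this step's barrier.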